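Where is the ring of atoms in which the bonds change? You find it by reading the reaction as drawn: `CC(=O)[C:2]#[N+:3][O-:4].COC(=O)O[CH:8]=[CH2:1]>>COC(=O)O[C@H:8]1[C:2](C(C)=O)=[N:3][O:4][CH2:1]1`. The step drawn here, read from left to right, is a 1,3-dipolar cycloaddition of a nitrile oxide to an alkene.

At the saddle point the reacting atoms form a ring of five: C2, N3 and O4 from the nitrile oxide, C8 and C1 from the alkene. Take the nitrile oxide. Its chain runs C2, N3, O4: C2 is triple-bonded to N3, N3 bears a formal positive charge, and O4, bonded to N3 alone, bears a formal negative charge. What sits on C2? An acetyl group, joined through its carbonyl carbon, and C2 carries no hydrogen.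

Now the alkene, methyl vinyl carbonate. C1 is its methylene end, with two hydrogens, and it is double-bonded to C8. C8 carries one hydrogen and an oxygen, and that oxygen leads on to a carbonyl carbon bearing a methoxy group. The carbonate group stands on C8, and C1 bears hydrogen alone.

Which ends meet? C2 bonds to C8, the carbon with the carbonate oxygen, and O4 bonds to C1, the methylene end. Two bonds form, C2-C8 and O4-C1, in the same step. C8-C1 drops to a single bond. C2-N3, triple as drawn on the left, is a double bond as drawn on the right.

What is new in the product? A ring closed by C2-C8 and O4-C1, with no formal charge left on N3 or O4. C2 keeps its acetyl group, and C1 is a ring methylene. C8 bears the carbonate oxygen and one hydrogen, and it is a stereocentre, drawn in one configuration.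

In this class two molecules meet at the saddle point; level, geometries and harmonic frequencies: B3LYP-D3(BJ)/def2-SVP, gas phase; both barriers count from the separated molecules. The energy that vibrations keep at absolute zero, the zero-point energy, differs between starting point and saddle point: that difference is added. This reaction's barrier: 10.3 kcal/mol in electronic energy, 11.2 kcal/mol with zero-point energy; the correction is +0.9 kcal/mol. Four in five of 1,460 counted reactions of the class show a correction from +0.2 kcal/mol to +1.2 kcal/mol, median +0.8 kcal/mol. A margin of 0.6 kcal/mol around the electronic barrier plus 0.8 kcal/mol took in at least four in five of these reactions: keep it for a further reaction. Here: 10.3 kcal/mol plus 0.8 kcal/mol makes 11.1 kcal/mol, against 11.2 kcal/mol computed: 0.1 kcal/mol apart, inside the margin.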